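Same on both sides of this step: every bond in the molecule. The two-ring core keeps its ethyl on the ring nitrogen, its carboxylic acid, its ketone and its fluorine, and the far chain stays attached as drawn.

Here is the molecule, one drawing for start and end: `c1(=O)c2c(n(CC)cc1C(O)=O)cc([N:7]1[CH2:6][CH2:4][N:2](/[C:5]([SH:3])=N/N=C(/C)c3ccccn3)[CH2:8][CH2:1]1)c(F)c2`

No bond forms or breaks: this is a piperazine ring passing out of its chair.

The ring runs C1-C8-N2-C4-C6-N7, with a bond from N7 back to C1. Two carbon arms, C1-C8 and C4-C6, join the two nitrogens, which sit across the ring from each other. All four ring carbons are methylene groups.

Behind both energies and geometries stands a neural network potential, OrbMol v2.

N7 carries the aromatic core, at the carbon beside the one holding the fluorine. N2 carries C5, and C5 holds S3 as a thiol, along with a chain of two linked nitrogens. That chain ends at a carbon bearing a methyl and a pyridine ring. N2 therefore has three carbon neighbours, C8, C4 and C5, and the whole thiol-and-chain group hangs from the N2-C5 bond.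

The drawing leaves several things open. What shape does the ring reach? Does N2 stay pyramidal on the way or go flat? How far does the group on C5 tilt about N2-C5? How tall is the saddle, and where does the end sit against the start?

The two minima are a chair and a twist-boat. The sum of the three bond angles at N2 reads 358° at the transition state, against about 345° in the chair and about 360° in the twist-boat. The tilt about N2-C5, counted from flat, measures about 5° in the transition structure.

The potential imitates ωB97M-V/def2-TZVPD.

Now the energies.

Barriers start from the starting form, in gas-phase electronic energy, where nothing else is named.

The path passes through a saddle point 1.7 kcal/mol above the start in electronic energy, and the same step carries 2.2 kcal/mol as the free energy of activation at 298 K (low modes after Grimme).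

The barrier rests on a single starting conformer.

The end lies 1.0 kcal/mol below the start in electronic energy. In free energy at 298 K, the end minus the start is -1.0 kcal/mol. Starting from the twist-boat, the ring faces a barrier of 2.7 kcal/mol in electronic energy for the way back.

The other chair lies beyond this step and was not computed.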